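`O=[N+]([O-])/[CH:3]=[CH:2]\[CH2:7][O:5][CH:1]=[CH2:8]`

Begin with the ring of six atoms in which the bonds change: C8, C1, O5, C7, C2 and C3. Can you walk around it? C8 is double-bonded to C1, C1 is joined to O5, O5 to C7, C7 to C2, and C2 is double-bonded to C3. C8 and C3 are the two ends of that chain, so a bond between them closes the ring. In this step C8-C3 forms and O5-C7 breaks. C1-O5 rises to a double bond, and C7-C2 rises to a double bond. C8-C1 drops to a single bond, and C2-C3 drops to a single bond. In both reactions here the calculation has the ring as a chair at the transition state.

Now you have two reactants to compare: the nitro member `[CH2:8]=[CH:1][O:5][CH2:7]/[CH:2]=[CH:3]\[N+](=O)[O-]` and the cyanomethyl member `[CH2:8]=[CH:1][O:5][CH2:7]/[CH:2]=[CH:3]\CC#N`. What differs? One group, and everything else in the two molecules is the same. Where does that group sit? On C3, an atom that gains a bond in this step, the new one to C8. Two questions are open. What does the swap do to the barrier? And what does it do to the bonds at the transition state?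

Take the barrier. For all the energies here, energies are given in electronic energy at ωB97M-V/def2-TZVP//B3LYP-D3(BJ)/def2-SVP in the gas phase, unless something else is named, and a barrier is counted from the reactant at its lowest located minimum. In the calculation, from the cyanomethyl member to the nitro member the barrier in electronic energy above the reactant at its lowest located minimum at ωB97M-V/def2-TZVP//B3LYP-D3(BJ)/def2-SVP in the gas phase goes up by 1.7 kcal/mol, from 33.3 kcal/mol to 35.0 kcal/mol.

Now look at each transition state. The group stands on C3. The bond to ask about next is C8-C3. How long is it? In the optimised structures, C8-C3 at the transition state of the nitro member, 2.29 Å, is shorter than that bond at the transition state of the cyanomethyl member, 2.36 Å. Then comes O5-C7, the bond that breaks, and with it the question of how far each bond has come. For that question, the bond orders are of Wiberg's kind, in the IAO basis, at B3LYP-D3(BJ)/def2-SVP. Here the two members are about the same in the O5-C7 distance, the mean share of their change in bond order that the two forming and breaking bonds have made and the synchronicity, all at the transition state. Which bond has come further within each member? O5-C7 is further along than C8-C3 at the transition state of the nitro member, and O5-C7 is further along than C8-C3 at the transition state of the cyanomethyl member. Where on the path do these saddle points stand? The calculation says that the transition state is central in both members.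

And where does the step end? The computed result is that the reaction energy in electronic energy between the separate, relaxed molecules of the two sides at ωB97M-V/def2-TZVP//B3LYP-D3(BJ)/def2-SVP in the gas phase for the nitro member, -18.2 kcal/mol, is higher than that for the cyanomethyl member, -19.7 kcal/mol.

Does the C8-C3 distance at the transition state go along with the barrier here?

In this pair the lower barrier in electronic energy above the reactant at its lowest located minimum at ωB97M-V/def2-TZVP//B3LYP-D3(BJ)/def2-SVP in the gas phase goes with the longer C8-C3 distance at the transition state.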